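In `C[C@H:4]1[CH-:5][C@@H](O)[N@@H+:1]1C>>C/[CH:4]=[CH:5]\C(O)[NH:1]C`, N1-C4 breaks and C5-C4 rises to a double bond. A class here gathers steps in which the same bonds change; in this step a carbon-nitrogen bond breaks and a carbon-carbon single bond becomes a double bond; its fellow members are steps that start from one molecule, from a public data set, recomputed here. In the steps of one class the same bonds change and the same ones share an atom; the members have at most 10 non-hydrogen atoms.

What is the starting molecule? It is a four-membered ring of three carbons and one nitrogen, with a positive and a negative formal charge on ring atoms and none overall.

Where do those charges sit, and what else stands at the reacting atoms? N1 has the positive charge. It bears a hydrogen and a methyl group, and it is bonded to C4 and to the ring carbon that carries the hydroxyl group. C4 bears a hydrogen and a methyl group. C5 lies between C4 and the hydroxyl-bearing carbon, and it bears one hydrogen and the negative charge.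

What is new in the product? It is an open chain with no formal charge. Its double bond has the methyl group on C4 and, cis to it, the hydroxyl-bearing carbon on C5. N1 is now a neutral secondary amine nitrogen on that carbon, bearing a hydrogen and a methyl group.

Barriers from the minimum at the reactant end of the path, in electronic energy, in the gas phase, on geometries optimised at B3LYP-D3(BJ)/def2-SVP.

9.8 kcal/mol at B3LYP/def2-SVP, 9.4 kcal/mol at B3LYP-D3(BJ)/def2-SVP: this step's barrier moves by -0.4 kcal/mol between the two. The class's own record, 87 steps computed alike: a median move of +0.2 kcal/mol, eight of ten from -0.1 kcal/mol to +0.5 kcal/mol: this step lies under the lower end of that span. The class's median move is small, +0.2 kcal/mol, so it is the allowance that counts; for a next step computed alike expect the barrier at B3LYP-D3(BJ)/def2-SVP within 0.3 kcal/mol of its barrier at B3LYP/def2-SVP plus the class's median: the sum lay that near in eight of ten or more of the steps counted. If nothing is added, this step's barrier at B3LYP/def2-SVP is 0.4 kcal/mol off the one at B3LYP-D3(BJ)/def2-SVP; once the median is added the distance is 0.6 kcal/mol (the sum: 10.0 kcal/mol): outside the allowance; on this step the median added makes the miss larger, not smaller. This step is itself among the 87 steps counted.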